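`CC(=O)Oc1cn[c:7]([N:5]=[N+:4]=[N-:1])[n:8]c1`

Notes for later. The azide group sits on C7, and N8, a nitrogen of the six-membered ring, is bonded directly to C7: `CC(=O)Oc1cn[c:7]([N:5]=[N+:4]=[N-:1])[n:8]c1>>CC(=O)Oc1cn[c:7]2[n:5][n:4][n:1][n:8]2c1`. The step drawn here, read from left to right, is an azide-tetrazole ring closure.

The reactant `CC(=O)Oc1cn[c:7]([N:5]=[N+:4]=[N-:1])[n:8]c1` has two nitrogens in its six-membered ring, N8 being one of them, and C7 stands between those two ring nitrogens. An acetate ester group is bonded through its oxygen to a ring carbon three ring bonds away from C7. Along the azide chain, N5 is bonded to C7, N4 is the central nitrogen with a formal plus charge, and N1 is the terminal nitrogen with a formal minus charge. The new bond is N8-N1, between the ring nitrogen and the terminal azide nitrogen. It closes a five-membered ring of C7, N5, N4, N1 and N8, which shares C7 and N8 with the six-membered ring in the product `CC(=O)Oc1cn[c:7]2[n:5][n:4][n:1][n:8]2c1`. N8 now has three bonds to ring atoms, and the product is drawn with no formal charges. C7-N5 gains double-bond character.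

As its zero a barrier has the reactant at its lowest located minimum; one level serves throughout, B3LYP-D3(BJ)/def2-SVP, and the energies are electronic; a solvent model enters by single points alone, on the geometries optimised in the gas phase. In the gas phase this step's barrier is 24.8 kcal/mol; in a conductor-like polarizable continuum model of acetonitrile it is 23.1 kcal/mol, a shift of -1.7 kcal/mol with the change of medium. Across the 414 steps counted in this class, the shift of the barrier has -1.2 kcal/mol as its median and -1.8 kcal/mol to -0.5 kcal/mol as the span of eight in ten; this step is one of the counted; it lies within that span. For a further step that belongs to this class, the barrier in the gas phase less 1.2 kcal/mol serves as the estimate of the one in the conductor-like model of acetonitrile, in most cases within 0.7 kcal/mol, the farthest that the span runs from its median; the margin is as wide as the shift scatters in the class and says nothing of a model's accuracy; with 0.7 kcal/mol of margin on 1.2 kcal/mol, eight cases of ten share the sign of the shift, while its size runs from -1.8 kcal/mol to -0.5 kcal/mol. With this step's own numbers the rule reads 24.8 kcal/mol less 1.2 kcal/mol, or 23.6 kcal/mol, beside 23.1 kcal/mol computed in the conductor-like model of acetonitrile, a distance of 0.5 kcal/mol, inside the margin; without the 1.2 kcal/mol of the rule the gap is 1.7 kcal/mol.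

How often such an estimate holds was counted on some computed cases of the class; for further cases it may hold less often.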